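Let us start at the board with this step: `C[Si](C)(C)O[C@H:5]1[CH:7]=[CH:1][O:6]1>>C[Si](C)(C)O/[CH:5]=[CH:7]/[CH:1]=[O:6]`. Which bonds have to be made and which have to be broken? O6-C5 breaks, and no bond forms between atoms that were apart. The other three bonds on your list stay in place and change their order. C1-C7 drops to a single bond. O6-C1 rises to a double bond. C7-C5 rises to a double bond as well.

What does that do to the skeleton? Read the left side as drawn, and you see a four-membered ring of C5, C7, C1 and O6, with its one double bond between C7 and C1. C5 is the busy corner: it carries one hydrogen, the ring oxygen O6 and a second oxygen, and that second oxygen bears the trimethylsilyl group. C7 and C1 carry one hydrogen each.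

Now cut O6-C5. What do you have left? The four ring atoms become an open chain, running O6, C1, C7, C5. On the right side, O6 and C1 make up the aldehyde group, and C7 and C5 make up a carbon-carbon double bond, drawn trans. C5 keeps its hydrogen and its silyl-bearing oxygen. What happens to the stereocentre? C5 is drawn as one on the left, and on the right that centre is gone.

How many molecules take part? One goes in and one comes out, so this is an isomerisation, a plain ring opening. Nothing changes at the silicon, and the oxygen attached to it keeps both of its bonds.

So how high is the pass between these two structures?

Each number in a solvent rests on single points at the gas-phase geometries, in electronic energy at B3LYP-D3(BJ)/def2-SVP, and is set against the gas phase; the barrier is counted from the minimum at the reactant end of the path; up to 0.5 kcal/mol counts as about the same. The ring opening has a barrier of 9.8 kcal/mol in the gas phase. For acetonitrile, the conductor-like model lowers the barrier by 1.5 kcal/mol; SMD lowers it by 1.0 kcal/mol. For toluene, the conductor-like model lowers the barrier by 0.8 kcal/mol; SMD lowers it by 0.4 kcal/mol: the second counts as about the same as in the gas phase. Of the two solvents in the conductor-like model, acetonitrile gives the lower barrier, by 0.7 kcal/mol. Charges are IAO charges. The labelled atoms are the four ring atoms as drawn, C5, C7, C1 and O6, and the bonds that change at them are O6-C5, O6-C1, C7-C5 and C1-C7. Signs aside, the labelled atoms bear 0.21 e more charge at the transition state than at the reactant end of the path. In every 100 steps computed alike whose labelled atoms bear over 0.10 e more charge, signs aside, at the transition state, acetonitrile in the conductor-like model lowers the barrier in 64, raises it in 15 and leaves it about the same in 21: this step belongs to the 64 with the lower barrier; in SMD acetonitrile lowers this step's barrier.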